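`C[S:6][O:7][C:8](C)(C)[C:2]#[C:1]c1ccc(C#N)cc1`

C1-S6 forms and C8-O7 breaks in the reaction `C[S:6][O:7][C:8](C)(C)[C:2]#[C:1]c1ccc(C#N)cc1>>C[S@:6](=[O:7])[C:1](c1ccc(C#N)cc1)=[C:2]=[C:8](C)C`. The step drawn here, read from left to right, is a [2,3]-sigmatropic rearrangement of a propargylic sulfenate to an allenyl sulfoxide. The reactant `C[S:6][O:7][C:8](C)(C)[C:2]#[C:1]c1ccc(C#N)cc1` holds an open chain of five atoms, S6, O7, C8, C2 and C1, with a sulfur-oxygen single bond and a carbon-carbon triple bond in it. S6 carries a methyl group beside O7. C8 is bonded to O7 and C2 and carries two methyl groups. C2 and C1 form the triple bond, and C1 carries a para-cyanophenyl ring. The new bond C1-S6 joins the two ends of that chain. The product `C[C:8](C)=[C:2]=[C:1](c1ccc(C#N)cc1)[S@:6](C)=[O:7]` is an allene that carries a sulfoxide group on C1. The carbon-oxygen bond C8-O7 is gone, so O7 is bonded to S6 alone, and O7-S6 rises to a double bond. C1-C2 drops to a double bond, C2-C8 rises to a double bond, and C1, C2 and C8 are the three carbons of the allene. C2 bears no substituent. S6 is bonded to the methyl carbon, O7 and C1, and the drawing gives it a defined configuration. One set of geometries, optimised at B3LYP-D3(BJ)/def2-SVP, serves both levels; by reaction energy is meant the difference between the reactant and the product, each at its lowest located minimum; the energies are electronic, in the gas phase. This step's reaction energy reads 7.1 kcal/mol at B3LYP-D3(BJ)/def2-SVP and -5.6 kcal/mol at B3LYP-D3(BJ)/def2-TZVP, a shift of -12.7 kcal/mol; so the reaction energy changes sign with the level. For this class (89 counted steps), the median shift is -11.8 kcal/mol, with eight of ten between -12.8 kcal/mol and -11.3 kcal/mol; among those counted, this step lies inside that span. For a further step in this class, take 11.8 kcal/mol off its reaction energy at B3LYP-D3(BJ)/def2-SVP to estimate the one at B3LYP-D3(BJ)/def2-TZVP; the margin is 1.0 kcal/mol, as far as that span reaches from the median; it is the shift's spread that the margin measures: how near either level comes to the true value is another matter. Worked on this step, 7.1 kcal/mol less 11.8 kcal/mol makes -4.7 kcal/mol; at B3LYP-D3(BJ)/def2-TZVP the calculation gives -5.6 kcal/mol, 0.9 kcal/mol away, inside the margin.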